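`CC(=O)[N-:7]/[N+:6](C)=[N:5]/C.FC(F)(F)[C:9]#[CH:2]>>CC(=O)[N:7]1[N:6](C)[N:5](C)[CH:2]=[C:9]1C(F)(F)F`

`CC(=O)[N-:7]/[N+:6](C)=[N:5]/C.CO[C:9]#[CH:2]>>CO[C:9]1=[CH:2][N:5](C)[N:6](C)[N:7]1C(C)=O`

One class holds both reactions shown: taken from left to right as drawn, either one is a 1,3-dipolar cycloaddition of an azimine to an alkyne.

The trifluoromethyl member and the methoxy member start from the same azimine: a chain of three nitrogens, N5, N6 and N7, with a methyl group on N5, a methyl group on N6 and an acetyl group on N7. As drawn, N5 and N6 share a double bond, N6 carries the positive charge and N7 the negative one. Beside it on the left-hand side stands a terminal alkyne, with a C2-C9 triple bond and a hydrogen on C2. On the right-hand side, each member has one neutral molecule built on a five-membered ring of N5, N6, N7, C2 and C9. Two bonds form: N5-C2 and N7-C9. No bond of the left-hand side is gone entirely: N5-N6 drops to a single bond, and C2-C9 drops to a double bond inside the ring. The one group that changes sits on C9: the trifluoromethyl member carries a trifluoromethyl group there, the methoxy member a methoxy group, joined through its oxygen. On the left-hand side that group stands on an alkyne carbon. On the right-hand side it stands on the ring carbon bonded to N7. On both sides, then, it sits directly on an atom whose bonds change.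

Both reaction energies are defined alike: the difference between the separate, relaxed molecules of the two sides, with the left-hand side subtracted; the same structures, those optimised at B3LYP-D3(BJ)/def2-SVP, are used at both levels; the four reaction energies are electronic energies, computed for the gas phase; lower means further towards the negative; at 1.0 kcal/mol or less apart, two reaction energies are too close to call.

At B3LYP-D3(BJ)/def2-SVP, -69.7 kcal/mol is computed as the reaction energy of the trifluoromethyl member, -70.7 kcal/mol as that of the methoxy member, 1.0 kcal/mol from each other: no lower member is named.

The reaction energies at ωB97M-V/def2-TZVP are -67.4 kcal/mol (the trifluoromethyl member) and -70.4 kcal/mol (the methoxy member): a difference of 3.0 kcal/mol, and the methoxy member lies lower.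

The difference, the methoxy member's reaction energy less the trifluoromethyl member's, is what a formal exchange would cost or give: the methoxy member's reaction forwards together with the trifluoromethyl member's backwards.

The trifluoromethyl member's reaction energy shifts by +2.3 kcal/mol between B3LYP-D3(BJ)/def2-SVP and ωB97M-V/def2-TZVP; the methoxy member's shifts by +0.3 kcal/mol: the difference goes from -1.0 kcal/mol to -3.0 kcal/mol, a change of 2.0 kcal/mol.

In this class, where 570 pairs of 377 reactions are counted, signs aside, the median is 1.6 kcal/mol for a reaction energy's shift and 1.1 kcal/mol for a difference's change, and 2.0 kcal/mol bounds the change in eight pairs out of ten; a lower member can be named at B3LYP-D3(BJ)/def2-SVP in 447 pairs: at ωB97M-V/def2-TZVP the same member is lower in 417, the other in 1, and the call is too close in 29; this pair is one of the pairs counted for the class.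

If a pair is a new one of this class, no correction is applied: the difference at B3LYP-D3(BJ)/def2-SVP is taken over at ωB97M-V/def2-TZVP, and eight times out of ten that misses by 2.0 kcal/mol or less; in 417 of the 447 ranked pairs the lower member stays the same; a difference changes by 1.1 kcal/mol in the median, a reaction energy on its own shifts by 1.6 kcal/mol: more, though not twice as much; the counts compare one setting with the other and give no verdict on either level.

This pair: a change of 2.0 kcal/mol in the difference, within the 2.0 kcal/mol that covers eight pairs in ten; at B3LYP-D3(BJ)/def2-SVP no lower member can be named, while at ωB97M-V/def2-TZVP the methoxy member lies lower.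

How often such an estimate holds was counted on some computed cases of the class; for further cases it may hold less often.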